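In `O=[C:2]=[CH:5]Cl` a chlorine atom and a hydrogen sit on C5, C5 is doubly bonded to C2, and C2 is doubly bonded to an oxygen atom. In `C[CH:9]=[O:3]` a methyl group and a hydrogen sit on C9, and C9 is doubly bonded to O3. The first molecule is a ketene and the second an aldehyde. The chlorine and the methyl group stand on C5 and C9, and these are the atoms joined by one of the new bonds. The overall change is `O=[C:2]=[CH:5]Cl.C[CH:9]=[O:3]>>C[C@H:9]1[C@H:5](Cl)[C:2](=O)[O:3]1`. C5-C9 and C2-O3 form. C5-C2 drops to a single bond, and C9-O3 drops to a single bond. The product is a lactone with a four-membered ring.

The bonds made and changed are identical on the two paths. What tells the paths apart is the product: the trans lactone path ends in `C[C@@H:9]1[O:3][C:2](=O)[C@H:5]1Cl` and the cis lactone path ends in `C[C@H:9]1[O:3][C:2](=O)[C@H:5]1Cl`. The two products differ only in the relative configuration at C5 and C9.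

Which of the two should have the lower barrier is a question one could try from the drawn structures. The forecaster pictured the aldehyde approaching the ketene roughly perpendicular to its plane with O3 directed at C2. In that approach the methyl group and the chlorine would start on opposite faces of the forming ring. The forecaster reasoned that a subsequent twist bringing C5 to C9 would turn the chlorine toward the side of the methyl group, and that this would deliver the cis lactone. The forecaster argued that the trans arrangement would need the methyl group turned toward the zone near the forming C2-O3 bond. That arrangement would also give up a mild favourable contact between the chlorine lone pairs and C9. The forecaster thought that the cost of bringing chlorine and methyl group to one side in the cis lactone would be only partly felt at the transition state. It judged that the substituents would stay apart at that point, and that the difference between the paths would be diluted. The forecaster expected that the cis lactone path would have the lower barrier, and that a definite gap would separate it from the other.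

Barriers are counted from the separated molecules; unless something else is named they are given in electronic energy, in the gas phase, at ωB97M-V/def2-TZVP//B3LYP-D3(BJ)/def2-SVP. The blind forecast that the cis lactone path would have the lower barrier does not hold: the barrier in electronic energy above the separated molecules at ωB97M-V/def2-TZVP//B3LYP-D3(BJ)/def2-SVP in the gas phase on the trans lactone path, 16.8 kcal/mol, is lower than that on the cis lactone path, 18.3 kcal/mol. As to the size of the separation, the blind forecast of 1.5 kcal/mol for the gap by which the cis lactone path would lie below the other, both barriers taken in electronic energy above the separated molecules at ωB97M-V/def2-TZVP//B3LYP-D3(BJ)/def2-SVP in the gas phase, came out 3.0 kcal/mol too large.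

Set side by side, the barrier in electronic energy above the separated molecules at ωB97M-V/def2-TZVP//B3LYP-D3(BJ)/def2-SVP in the gas phase of the cis lactone path lies 1.5 kcal/mol above that of the trans lactone path. The trans lactone path is favoured over the cis lactone path, of the paths computed. A second pair of barrier heights stands beside these: the barrier in electronic energy above the separated molecules at B3LYP-D3(BJ)/def2-SVP in the gas phase on the cis lactone path, 14.2 kcal/mol, is higher than that on the trans lactone path, 12.2 kcal/mol. The ends of the two paths come next, with the ring closed: the reaction energy in electronic energy between the separate, relaxed molecules of the two sides at ωB97M-V/def2-TZVP//B3LYP-D3(BJ)/def2-SVP in the gas phase on the trans lactone path, -38.1 kcal/mol, and that on the cis lactone path, -38.1 kcal/mol, are about the same.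

What remains is the comparison of the saddle points themselves. For the bonds and atoms there, the charges are IAO charges and the bond orders are of Wiberg's kind, in the IAO basis, at B3LYP-D3(BJ)/def2-SVP. The transition state is early in both paths. Three quantities give the two structures common ground: the two paths are about the same in the share of its change in bond order that C5-C9 has made, the charge on C5 and the charge on C2, all at the transition state. What differs lies on the oxygen side of the ring. For the bond from C2 to the aldehyde oxygen, the share of its change in bond order that C2-O3 has made at the transition state of the trans lactone path, 49%, is larger than that at the transition state of the cis lactone path, 40%. The atom O3 shows a contrast as well: the charge on O3 at the transition state of the trans lactone path, -0.32 e, is more positive than that at the transition state of the cis lactone path, -0.38 e. Its neighbour C9 carries 0.23 e on C9 at the transition state of the trans lactone path, against 0.25 e on C9 at the transition state of the cis lactone path.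

Which way does the charge on O3 go with the barrier in this pair?

In this pair the lower barrier in electronic energy above the separated molecules at ωB97M-V/def2-TZVP//B3LYP-D3(BJ)/def2-SVP in the gas phase goes with the less negative charge on O3 at the transition state.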